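`CC(C)/[CH:8]=[S+:6]/[O-:7].Fc1cccc([CH:3]=[CH2:2])c1`

I start with the drawing. C8 carries an isopropyl group and is double-bonded to S6. S6 holds O7, with a formal plus charge on sulfur and a formal minus charge on oxygen. In the other molecule, C3 bears a phenyl ring with a fluorine in the meta position, and C2 is a bare methylene end. The reaction as drawn: `CC(C)/[CH:8]=[S+:6]/[O-:7].Fc1cccc([CH:3]=[CH2:2])c1>>CC(C)[C@@H:8]1[S:6][O:7][C@H:3](c2cccc(F)c2)[CH2:2]1`.

The step drawn here, read from left to right, is a 1,3-dipolar cycloaddition of a sulfine (a thiocarbonyl oxide) to an alkene.

Now I read the bonds. C8-C2 forms. O7-C3 forms. C8-S6 drops to a single bond. C2-C3 drops to a single bond. The product holds a five-membered ring made of C8, S6, O7, C3 and C2. The isopropyl group stays on C8, and the fluorinated ring stays on C3.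

At the saddle point the reacting atoms form a ring of five atoms, and the shape is endo. I take that saddle point and the minima on both sides as optimised at B3LYP-D3(BJ)/def2-SVP. Each other level is a single point on those structures.

That leaves me with open questions. How high is the barrier at the level of the geometry? What do the other two levels give for it? What reaction energy does each level give? How far does each other level stand from the level of the geometry?

I need a convention before any energy: Barriers are counted from the separated molecules; unless something else is named they are given in electronic energy, in the gas phase, at B3LYP-D3(BJ)/def2-SVP.

I begin with the level of the geometry. The calculation assigns the step a barrier in electronic energy above the separated molecules at B3LYP-D3(BJ)/def2-SVP in the gas phase that comes to 4.0 kcal/mol. I change the functional and the basis set together and take the next level. Here the step has a barrier in electronic energy above the separated molecules at M06-2X/6-31G(d)//B3LYP-D3(BJ)/def2-SVP in the gas phase that comes to 8.9 kcal/mol. I take the remaining level. The step now carries a barrier in electronic energy above the separated molecules at ωB97X-D/def2-TZVP//B3LYP-D3(BJ)/def2-SVP in the gas phase that comes to 17.8 kcal/mol.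

Now I turn to the product side, in the same order of levels. The computed starting value is a -43.3 kcal/mol reaction energy in electronic energy between the separate, relaxed molecules of the two sides at B3LYP-D3(BJ)/def2-SVP in the gas phase. The next level yields a -52.2 kcal/mol reaction energy in electronic energy between the separate, relaxed molecules of the two sides at M06-2X/6-31G(d)//B3LYP-D3(BJ)/def2-SVP in the gas phase. The remaining level yields a -32.2 kcal/mol reaction energy in electronic energy between the separate, relaxed molecules of the two sides at ωB97X-D/def2-TZVP//B3LYP-D3(BJ)/def2-SVP in the gas phase.

I return to the barrier and write each difference down, one level at a time. Set against B3LYP-D3(BJ)/def2-SVP, M06-2X/6-31G(d)//B3LYP-D3(BJ)/def2-SVP raises the barrier, counted from the separated molecules, by 5.0 kcal/mol, both in electronic energy in the gas phase. I finish with the remaining level: set against B3LYP-D3(BJ)/def2-SVP, ωB97X-D/def2-TZVP//B3LYP-D3(BJ)/def2-SVP raises the barrier, counted from the separated molecules, by 13.8 kcal/mol, both in electronic energy in the gas phase.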